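`[Pd+:5](<-[P:1](C(C)C)(C(C)C)C(C)C)(<-[OH:3][B-:4](O)(O)[c:6]1cccs1)[c:2]1c(n(C)c2c1cccc2)-c1noc(c1)-c1ccc(OC)cc1`

Start with what stays the same on both sides of this step: Pd5 keeps its bonds to the indole carbon C2, to P1 and to the oxygen O3, and the indole keeps the methyl group on its nitrogen and the isoxazole ring on the carbon beside C2. That isoxazole ring in turn carries a methoxyphenyl group, and none of this framework changes its connections.

Here is the step: `[Pd+:5](<-[P:1](C(C)C)(C(C)C)C(C)C)(<-[OH:3][B-:4](O)(O)[c:6]1cccs1)[c:2]1c(n(C)c2c1cccc2)-c1noc(c1)-c1ccc(OC)cc1>>[Pd:5]([c:2]1c2c(cccc2)n(c1-c1noc(c1)-c1ccc(cc1)OC)C)([c:6]1sccc1)(<-[P:1](C(C)C)(C(C)C)C(C)C)<-[OH:3][B:4](O)O`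

The step is the transmetalation of an aryl boronate to palladium.

Read the left side first. Pd5 carries a formal positive charge and three groups, the indole through C2, the boron unit through O3, and the phosphine. The phosphine is triisopropylphosphine, bound through P1. Now look at boron. B4 carries a formal negative charge and four groups: O3, two hydroxyl groups, and a thiophene ring attached through C6, the ring carbon next to sulfur. On the other side, both charges are gone, B4 holds three oxygens, and Pd5 holds four groups.

Which group moves? The thiophene ring does: C6 leaves B4 for Pd5.

Both geometries and energies were computed with a neural network potential, OrbMol v2.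

The drawing leaves you three questions. Where does C6 sit before it moves, how far does it travel, and what faces what round palladium? At the start C6 is bound to B4 and already reaches the fourth site on Pd5. Pd5-C6 moves from 2.34 Å in the starting form to 2.14 Å at the top of the barrier and to 2.04 Å in the final form. In the starting form C6-B4 is 1.65 Å, at the top of the barrier 2.00 Å. In the starting form the angle Pd5-C6-B4 is 85°, at the top of the barrier 78°. Around Pd5, C6 faces P1 and O3 faces C2 at the top of the barrier. The angle P1-Pd5-C6 goes from 178° at the top of the barrier to 170° in the final form.

The potential was built to copy ωB97M-V/def2-TZVPD.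

What of the bonds that stay? At the top of the barrier Pd5-C2 stands at 1.97 Å; it is 1.97 Å in the starting form and 1.96 Å in the final form. Pd5-O3 is 2.14 Å in the starting form and 2.17 Å at the top of the barrier.

What does the passage cost you?

Barriers start from the starting form, in gas-phase electronic energy, unless noted.

The path climbs to a saddle point 9.8 kcal/mol above the start in electronic energy.

One starting conformer underlies the barrier.

Beside that figure, set 9.1 kcal/mol as the free energy of activation at 298 K (low modes after Grimme). And where does the path end? Counted from the start, the final form is 3.5 kcal/mol lower in electronic energy. The free energy of the step at 298 K comes to -3.8 kcal/mol. From that final form, you face a return barrier of 13.3 kcal/mol in electronic energy.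

No further arrangement of the groups round palladium was computed.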